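The question is which bonds change in `C1O[C@H]1[C@@H]1[O:8][CH2:3]1>>C1O[C@H]1[C@@H]1[O+:8]=[C-:3]1.[H][H]`, and what two kinds of calculation give for the barrier of this step and of the steps like it. H3a-H3b forms, C3-H3a and C3-H3b break, and C3-O8 rises to a double bond. What is called its class here: steps of two public data sets, computed anew, whose bonds form, break and change in order between the same elements and in the same pattern as this one's. The reactant, `C1O[C@H]1[C@H]1[CH2:3][O:8]1`, is a pair of epoxide rings joined by one carbon-carbon bond between their methine carbons. Each ring has three members: two carbons and one oxygen. Each methine carbon bears one hydrogen and is a stereocentre. C3 and O8 both lie in one of the two rings. C3 is the methylene carbon of that ring: it bears H3a and H3b and is bonded to O8 and to the methine carbon of the ring. O8 is the ring oxygen, bonded to C3 and to the same methine carbon. That methine carbon carries the other epoxide ring, which holds no labelled atom and stands unchanged in the product as drawn. The two hydrogens leave from one and the same carbon, and no other atom of the molecule takes them up: they depart as dihydrogen, `[H][H]`. At the saddle point three of the four named atoms form a ring, and a bond that changes lies outside it. The other product, `[C-:3]1=[O+:8][C@H]1[C@H]1CO1`, keeps its three-membered ring; what is new in it is the double bond between C3 and O8, with a formal positive charge on O8 and a formal negative charge on C3, which now bears no hydrogen. Gas phase, electronic energies, barriers from the minimum at the reactant end of the path; the geometries come from B3LYP-D3(BJ)/def2-SVP. From M06-2X/def2-TZVP to ωB97M-V/def2-TZVP this step's barrier goes from 96.7 kcal/mol to 93.7 kcal/mol: by -3.0 kcal/mol. The 75 steps of its class computed alike show -2.8 kcal/mol in the median for that change, eight of ten between -3.0 kcal/mol and -2.5 kcal/mol: this step lies at the lower edge of that span. In eight of ten or more of these steps the class's median, added to the barrier at M06-2X/def2-TZVP, gave the barrier at ωB97M-V/def2-TZVP to within 0.3 kcal/mol: on a next step of the class computed alike allow for that much. For this step too the sum came within the allowance: 93.9 kcal/mol, 0.2 kcal/mol from its barrier at ωB97M-V/def2-TZVP; without the median added the miss is 3.0 kcal/mol; this step is one of the 75 steps counted.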